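`CC/[N:4]=[CH:7]/[C:8](C(=O)OC)=[N+:1]=[N-:6]`

One bond has to be made here, N4-N6, and none has to be broken outright: `CC/[N:4]=[CH:7]/[C:8](C(=O)OC)=[N+:1]=[N-:6]>>CC[n:4]1[cH:7][c:8](C(=O)OC)[n:1][n:6]1`. As drawn, from left to right, this step is a ring closure of an alpha-diazoimine to a 1,2,3-triazole.

Take the left side atom by atom. N4 carries the ethyl group and stands double-bonded to C7. C7 holds one hydrogen and is joined to C8. C8 carries the ester group and the diazo unit, with N1 in the middle of that unit and N6 at its tip. N1 bears the formal plus charge and N6 the formal minus charge. Left and right have the same atoms: nothing leaves and nothing comes in. The drawn right side has a five-membered ring. Its atoms run N4, C7, C8, N1, N6 and back to N4, with the ethyl group still on N4, the hydrogen still on C7 and the ester group still on C8. The chain from N4 through C7, C8 and N1 to N6 closes on itself, so its two ends are the atoms to watch.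

In what comes, by bond order is meant the Wiberg bond order in the IAO basis, by charge the IAO charge. By that measure C7-C8 goes up in bond order, and N4-C7 and N1-N6 go down. For the energies, the level is B3LYP-D3(BJ)/def2-SVP in the gas phase and the energies are given in electronic energy, unless something else is named; a barrier is counted from the minimum at the reactant end of the path.

Now look at the gap between N4 and N6: at 1% of the stretch of the path in which the bonds change the electronic energy at B3LYP-D3(BJ)/def2-SVP in the gas phase is 5.3 kcal/mol above the minimum at the reactant end of the path, with N4-N6 at 2.65 Å (bond order 0.12).

Where does the transition state lie? The transition state comes at 34% of the stretch of the path in which the bonds change. Is it an early or a late transition state? Judged by how far the bond changes have come, the transition state is early. How high is that saddle point? The calculation gives a barrier in electronic energy above the minimum at the reactant end of the path at B3LYP-D3(BJ)/def2-SVP in the gas phase that comes to 7.2 kcal/mol. Beside it stands a barrier in electronic energy above the minimum at the reactant end of the path at ωB97M-V/def2-TZVP//B3LYP-D3(BJ)/def2-SVP in the gas phase that comes to 9.5 kcal/mol. How many stages does the path have? The path has a single stage. At what point has the new bond come through the middle of its change? N4-N6 reaches half of its change at 64% of the stretch of the path in which the bonds change.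

Back at N4 and N6, at 76% of the stretch of the path in which the bonds change the electronic energy at B3LYP-D3(BJ)/def2-SVP in the gas phase is 0.8 kcal/mol above the minimum at the reactant end of the path, with N4-N6 at 1.73 Å (bond order 0.81). At 76% of that stretch the path is not yet at its end: the energy there lies 18.9 kcal/mol above the minimum at the product end of the path. The step has a reaction energy of -18.1 kcal/mol in electronic energy between the minima at the two ends of the path at B3LYP-D3(BJ)/def2-SVP in the gas phase.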